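`CO/[CH:6]=[CH:2]\[CH:5]=[CH2:7].N#C/[CH:8]=[CH:9]/Cl`

I start with the drawings, and I read only what they show. One dienophile, `N#C/[CH:8]=[CH:9]/Cl`, meets all four dienes. It has two alkene carbons, C8 and C9. C8 carries the cyano group. C9 carries the chlorine. Each of them also keeps one hydrogen. Facing it stands a chain of four carbons, C6, C2, C5 and C7 in that order. C7 is a bare methylene end with no group on it. C2 and C5 carry hydrogen alone. All the variation sits on C6, at the other end of the chain from C7. So the group that changes stands directly on a reacting atom. I write the methoxy case out in full: `CO/[CH:6]=[CH:2]\[CH:5]=[CH2:7].N#C/[CH:8]=[CH:9]/Cl>>CO[C@H:6]1[CH:2]=[CH:5][CH2:7][C@@H:8](C#N)[C@@H:9]1Cl`.

Two bonds must form. C7-C8 forms between the bare end and the carbon with the cyano group. C6-C9 forms between two carbons that each carry a group. C5-C2 rises to a double bond. C7-C5 and C2-C6 each drop to a single bond. C8-C9 drops to a single bond too. The reacting atoms form a ring of six atoms at the transition state in all four members.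

In the drawn product the ring holds C6, C2, C5, C7, C8 and C9. Its one double bond lies between C2 and C5. The groups land on three neighbouring ring carbons: the varied group on C6, chlorine on C9, cyano on C8.

Now the four groups. I sort them by the atom bound to C6. Oxygen is bound to C6 in two members. In the methoxy member, `[CH2:7]=[CH:5]/[CH:2]=[CH:6]\OC`, that oxygen carries a methyl group. In the acetoxy member, `[CH2:7]=[CH:5]/[CH:2]=[CH:6]\OC(C)=O`, it belongs to an ester group, with a carbonyl carbon that bears a methyl group. Carbon is bound to C6 in the cyano member, `[CH2:7]=[CH:5]/[CH:2]=[CH:6]\C#N`, and that carbon is triple-bonded to nitrogen. Chlorine is bound directly to C6 in the chloro member, `C=C/C=C\Cl`. The ring of the cyano member's product then bears two cyano groups and a chlorine. The ring of the chloro member's product bears two chlorines and a cyano group.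

Before I take any number, I hear out a forecaster who worked from the structures. The forecaster reasoned that the cyano group would leave the dienophile poor in electrons. It reasoned that the barrier should fall as the diene grew richer in electrons. The forecaster judged that the methoxy oxygen would push its lone pair into the diene most strongly and give the lowest barrier of the four. The forecaster thought that the acetoxy oxygen would donate as well. It expected that the ester carbonyl would pull part of that lone pair away and leave the acetoxy member second. The forecaster argued that chlorine would be a weak donor and a clear inductive withdrawer, and that the chloro member would come third. The forecaster expected that the cyano group on the diene would drain the density needed to attack an electron-poor partner. That member should then have the highest barrier of all.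

Now I turn to energies. What follows is electronic energy at ωB97M-V/def2-TZVP on geometries from B3LYP-D3(BJ)/def2-SVP in the gas phase wherever nothing else is named, with each barrier counted from the separated molecules. I ask for the climb of all four reactions.

The blind forecast that the barriers would rise in the order the methoxy member, the acetoxy member, the chloro member and the cyano member does not hold: in rising order of the barrier in electronic energy above the separated molecules at ωB97M-V/def2-TZVP//B3LYP-D3(BJ)/def2-SVP in the gas phase: the acetoxy member, 19.5 kcal/mol; the methoxy member, 21.1 kcal/mol; the cyano member, 25.3 kcal/mol, and the chloro member, 25.6 kcal/mol, about the same. I note a range of 6.1 kcal/mol between the lowest and the highest value of the barrier in electronic energy above the separated molecules at ωB97M-V/def2-TZVP//B3LYP-D3(BJ)/def2-SVP in the gas phase in the series.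

I take one quantity at a time. I begin with the energy of each whole reaction. In rising order of the reaction energy in electronic energy between the separate, relaxed molecules of the two sides at ωB97M-V/def2-TZVP//B3LYP-D3(BJ)/def2-SVP in the gas phase: the acetoxy member, -47.8 kcal/mol; the chloro member, -46.1 kcal/mol; the methoxy member, -44.1 kcal/mol; the cyano member, -42.2 kcal/mol. Does the reaction energy go along with the barrier here?

Among the four members, in four of the five pairs that differ in both, the lower barrier in electronic energy above the separated molecules at ωB97M-V/def2-TZVP//B3LYP-D3(BJ)/def2-SVP in the gas phase goes with the lower reaction energy between the separate, relaxed molecules of the two sides, in the other one with the higher.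

Now I look at the saddle point itself and its two forming bonds. C6-C9 at the transition state of the methoxy member, 2.17 Å, is shorter than C7-C8, 2.30 Å. The other oxygen group comes next: C7-C8 at the transition state of the acetoxy member, 2.33 Å, is longer than C6-C9, 2.13 Å. With the cyano group on C6, C7-C8 at the transition state of the cyano member, 2.25 Å, and C6-C9, 2.25 Å, are about the same. With chlorine on C6, C7-C8 at the transition state of the chloro member, 2.38 Å, is longer than C6-C9, 2.16 Å. And the C7-C8 distance at the transition state, does it go with the barrier?

Among the four members, in two of the four pairs that differ in both, the lower barrier in electronic energy above the separated molecules at ωB97M-V/def2-TZVP//B3LYP-D3(BJ)/def2-SVP in the gas phase goes with the shorter C7-C8 distance at the transition state, in the other two with the longer: the two do not go one way together; in one further pair the barrier differs though that distance does not.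

Bond orders come next. The bond orders are of Wiberg's kind, in the IAO basis, at B3LYP-D3(BJ)/def2-SVP. I want to see how far each forming bond has come in each member. C7-C8 stands at 35% of its change in bond order at the transition state of the methoxy member, and C6-C9 stands at 39% of its change in bond order. I stay with oxygen on C6: C7-C8 stands at 34% of its change in bond order at the transition state of the acetoxy member, while C6-C9 stands at 41% of its change in bond order. I move to the nitrile: C7-C8 stands at 37% of its change in bond order at the transition state of the cyano member, and C6-C9 stands at 36% of its change in bond order. C7-C8 and C6-C9 are about equally far along at the transition state of the cyano member. I finish this round with chlorine: C7-C8 stands at 31% of its change in bond order at the transition state of the chloro member, and C6-C9 stands at 40% of its change in bond order. For the whole group, the transition state is early in all four members.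

I go back to the lengths for one last question. And the C6-C9 distance at the transition state, does it go with the barrier?

Among the four members, in every pair that differs in both, the lower barrier in electronic energy above the separated molecules at ωB97M-V/def2-TZVP//B3LYP-D3(BJ)/def2-SVP in the gas phase goes with the shorter C6-C9 distance at the transition state; in two further pairs the barrier differs though that distance does not.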